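The question is which bonds change in `C[C:3](=O)[O:4]/[C:5](C)=[N:2]/c1cccc(Cl)c1>>C[C:3](=O)[N:2](c1cccc(Cl)c1)[C:5](C)=[O:4]`, and what separates the two sides of this step. N2-C3 is the new bond on the product side, and O4-C3 is the bond that breaks. As drawn, from left to right, this step is a Mumm rearrangement. The reactant is an open-chain isoimide, with an acetyl group on O4 and a double bond between C5 and N2. C3 is the carbonyl carbon of that acetyl group, and it bears a methyl group and a carbonyl oxygen that has no label. C5 is an imine carbon bearing a second methyl group. N2 is the imine nitrogen, and it bears a phenyl ring with a chlorine meta to N2. The product is an imide, in which N2 stands between two carbonyl carbons, C3 and C5. N2 has two neighbours in the reactant and three in the product. O4 joins two carbons in the reactant and is bound to C5 alone in the product. C5-O4 rises to a double bond, and C5-N2 drops to a single bond. The reactant holds one carbonyl group, at C3, and the product holds two, at C3 and C5. Each side of the step is a single molecule, and the two molecules are isomers. A reaction energy here is the product side's energy less the reactant side's, taken between the reactant and the product, each at its lowest located minimum; throughout this class one molecule becomes another; everything here is at B3LYP-D3(BJ)/def2-SVP in the gas phase, the geometries and harmonic frequencies too; each species counts as an ideal gas at 1 atm, 298.15 K. This step's reaction energy is -13.8 kcal/mol in electronic energy and -12.3 kcal/mol in free energy: a correction of +1.5 kcal/mol. The entropy term alone comes to +1.1 kcal/mol: as many molecules leave as entered, and what changes is mostly vibration; the rest of the correction, +0.4 kcal/mol, is zero-point energy and thermal enthalpy. Over all 14,077 computed steps in which one molecule becomes another, whatever their class, none larger than 26 non-hydrogen atoms, around a median of 0.0 kcal/mol, four in five of the corrections lie from -1.7 kcal/mol to +2.8 kcal/mol; a step of an unknown class can go by its electronic reaction energy alone, give or take 2.8 kcal/mol. Counting this class alone, 147 steps give a median correction of +1.7 kcal/mol, four in five between +1.0 kcal/mol and +2.3 kcal/mol; this step's own correction lies inside that range. With the class known, add 1.7 kcal/mol to a further step's electronic reaction energy to get the one in free energy, with a margin of 0.7 kcal/mol, as far as that range reaches from the median; a margin here is on the correction alone, not on the reaction energy's own accuracy. Here the rule by the count of molecules leaves -13.8 kcal/mol as it stands, and the calculation gives -12.3 kcal/mol: a gap of 1.5 kcal/mol, inside that rule's margin of 2.8 kcal/mol. By the class's rule the estimate is -13.8 kcal/mol plus 1.7 kcal/mol, or -12.1 kcal/mol: a gap of 0.2 kcal/mol to the computed -12.3 kcal/mol, inside that rule's margin of 0.7 kcal/mol; of the two the class's rule lands nearer.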